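A forecaster looking at `C[Si](C)(C)[C:4](/[CH:2]=[CH:5]\[CH3:1])=[CH:8]\F>>C[Si](C)(C)/[C:4](=[CH:2]/[CH:5]=[CH2:1])[CH2:8]F` has the drawn structures, the bonds that change, the level and the medium, and it saw no computed energy, length, bond order or charge. As drawn, from left to right, this step is a [1,5]-sigmatropic hydrogen shift.

In the reactant, the methyl carbon C1 carries H1 and is joined to C5. C5 is double-bonded to C2, and C2 is joined to C4. C4 carries the trimethylsilyl group and a double bond to C8, and C8 bears the fluorine. In the product, C1 is a methylene end and C8 is a saturated carbon carrying fluorine and the former H1. H1-C1 breaks and H1-C8 forms. C1-C5 and C2-C4 each rise to a double bond, while C5-C2 and C4-C8 each drop to a single bond.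

The forecaster reasoned that the breaking carbon-hydrogen bond would be strong and that the cyclic delocalised transition state would compensate only in part. The forecaster thought that the fluorine on C8 would lower the barrier a little. The trimethylsilyl group on C4 was thought to stabilise the delocalised transition state and so give a second small lowering. The forecaster inferred a single figure for the barrier from these points. The product should lie close in enthalpy to the reactant. The forecaster concluded that the transition state would therefore be central, with H1 roughly equidistant from C1 and C8. The forecaster expected the forming bond H1-C8 to be marginally longer than the breaking bond H1-C1 because of the fluorine on the accepting carbon.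

The calculation now takes over, and the first question is the height of the barrier. Unless the sentence names something else, read every energy as enthalpy at ωB97M-V/def2-TZVP on geometries from B3LYP-D3(BJ)/def2-SVP in the gas phase and every barrier as measured from the minimum at the reactant end of the path. One set of structures, the saddle point and the minima on both sides as optimised at B3LYP-D3(BJ)/def2-SVP, gives a barrier in enthalpy above the minimum at the reactant end of the path in the gas phase of 29.1 kcal/mol at B3LYP-D3(BJ)/def2-SVP, 30.3 kcal/mol at B3LYP-D3(BJ)/def2-TZVP, 32.7 kcal/mol at M06-2X/6-311+G(d,p), 33.0 kcal/mol at ωB97X-D/def2-TZVP and 33.3 kcal/mol at ωB97M-V/def2-TZVP. The blind forecast of 34.0 kcal/mol for the barrier in enthalpy above the minimum at the reactant end of the path at ωB97M-V/def2-TZVP//B3LYP-D3(BJ)/def2-SVP in the gas phase lies 0.7 kcal/mol over the calculated value and counts as a hit.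

The enthalpy balance of the whole step comes to a 4.0 kcal/mol reaction energy between the minima at the two ends of the path, in enthalpy at ωB97M-V/def2-TZVP//B3LYP-D3(BJ)/def2-SVP in the gas phase. The barrier, counted from the reactant at its lowest located minimum, moves by 0.3 kcal/mol on the way from the gas phase into the SMD (solvation model based on density) continuum model of toluene, at B3LYP-D3(BJ)/def2-SVP, in electronic energy: the two values count as about the same. The barrier, counted from the reactant at its lowest located minimum, moves by 0.7 kcal/mol on the way from the gas phase into the SMD (solvation model based on density) continuum model of acetonitrile, at B3LYP-D3(BJ)/def2-SVP, in electronic energy: the two values count as about the same.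

Geometry comes next, beginning with the two bonds to H1. The migrating hydrogen starts out with H1-C1 measuring 1.10 Å at the reactant end of the path. The saddle point has H1-C1 measuring 1.42 Å at the transition state; the forecast of 1.40 Å for H1-C1 is 0.02 Å shorter than the calculated value and counts as a hit. On the accepting side the same structure has H1-C8 measuring 1.42 Å; the forecast of 1.43 Å for H1-C8 is 0.01 Å longer than the calculated value and counts as a hit. The path ends with H1-C8 measuring 1.11 Å at the product end of the path. H1-C8 at the transition state, 1.42 Å, and H1-C1, 1.42 Å, are about the same.

Bond orders show how far each change has come. The bond orders are of Wiberg's kind, in the IAO basis and the charges are IAO charges, at B3LYP-D3(BJ)/def2-SVP. The saddle point has a bond order of 0.46 for H1-C1 at the transition state and a bond order of 0.46 for H1-C8. Within the carbon chain it has a bond order of 1.38 for C1-C5 and a bond order of 1.44 for C2-C4. The remaining chain bonds have a bond order of 1.46 for C5-C2 and a bond order of 1.33 for C4-C8. For the migrating atom, the charges are 0.14 e on H1 at the reactant end of the path and 0.13 e on H1 at the transition state. For the carbon it leaves, they are -0.39 e on C1 at the reactant end of the path and -0.34 e on C1 at the transition state.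

The progress of the two bonds to H1 can also be stated as a share of their whole change. H1-C1 stands at 52% of its change in bond order, and H1-C8 stands at 49% of its change in bond order. On average the two forming and breaking bonds stand at 51% of their change in bond order. The calculation assigns a synchronicity of 0.97 at the transition state. At the transition state, H1-C1 and H1-C8 are about equally far along. Along the path the bonds change in one stage. The blind forecast that the transition state would be central holds: this is a central transition state.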